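Read as drawn, the reaction `COc1ccc([C:1]2=[CH:6][CH2:9][O:4][S@:5](=O)[CH2:2]2)cc1>>COc1ccc([C:1]([CH:6]=[CH2:9])=[CH2:2])cc1.O=[S:5]=[O:4]` has a para-methoxyphenyl group on the alkene carbon C1, a single hydrogen on its alkene partner C6, and methylene groups at C2 and C9. As drawn, from left to right, this step is a retro-hetero-Diels-Alder loss of sulfur dioxide from a sultine to a diene.

The sultine on the left is a ring of six atoms, running C1, C6, C9, O4, S5, C2 and back to C1. Of its four ring carbons, C1 alone carries a group other than hydrogen. The sulfur S5 is a stereocentre: it bears the ring oxygen O4, the carbon C2, a doubly bonded oxygen outside the ring and a lone pair. On the right stand two separate molecules. One is an open-chain diene, with C2 and C9 as its two methylene ends and C1 and C6 as its inner carbons. The other is sulfur dioxide, in which S5 holds O4 and the oxygen that lay outside the ring, and the stereocentre of the sultine is gone. Two bonds break, C2-S5 and C9-O4, and no connection appears between atoms that are apart in the sultine. In the diene, C2-C1 rises to a double bond and C6-C9 rises to a double bond, while C1-C6 drops to a single bond. In sulfur dioxide, O4-S5 rises to a double bond.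

Both levels are run on one set of geometries, from B3LYP-D3(BJ)/def2-SVP; electronic energies in the gas phase are used throughout; a reaction energy is the difference between the separate, relaxed molecules of the two sides. For this step the calculation gives a reaction energy of 10.7 kcal/mol at B3LYP/def2-SVP and of 16.7 kcal/mol at B3LYP-D3(BJ)/def2-SVP, a shift of +6.0 kcal/mol. Among the 326 steps counted for this class, the same change of level shifts the reaction energy by +7.7 kcal/mol in the median, by +6.0 kcal/mol to +8.9 kcal/mol in eight of ten; this step is among those counted and lies at the lower end of that span. For a further step of this class, the estimate of the reaction energy at B3LYP-D3(BJ)/def2-SVP is the value at B3LYP/def2-SVP plus 7.7 kcal/mol, give or take 1.7 kcal/mol, that span's farthest reach from its median; that margin is on the change of level alone. Applied to this step, the rule turns 10.7 kcal/mol into 18.4 kcal/mol (plus 7.7 kcal/mol); the value computed at B3LYP-D3(BJ)/def2-SVP is 16.7 kcal/mol; 1.7 kcal/mol apart, inside the margin. Oxidised sulfur needs a larger basis than def2-SVP. B3LYP-D3(BJ)/def2-SVP puts this step's reaction energy too high: on the same geometries ωB97M-V/def2-TZVP gives +10.1 kcal/mol.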